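`Fc1ccc([CH2:7]/[CH:9]=[CH:10]\[CH:8]=[CH:5]/[CH:2]=[CH2:3])cc1>>Fc1ccc(/[CH:7]=[CH:9]/[CH:10]=[CH:8]\[CH:5]=[CH:2]/[CH3:3])cc1`

`C1CC([CH2:7]/[CH:9]=[CH:10]\[CH:8]=[CH:5]/[CH:2]=[CH2:3])C1>>C1CC(/[CH:7]=[CH:9]/[CH:10]=[CH:8]\[CH:5]=[CH:2]/[CH3:3])C1`

The two reactions drawn here belong to one class: read from left to right, each is a [1,7]-sigmatropic hydrogen shift.

Both reactions start from a triene on one open chain of seven carbons, running C7, C9, C10, C8, C5, C2, C3. In the 4-fluorophenyl member and in the cyclobutyl member alike, that chain carries double bonds at C9-C10, C8-C5 and C2-C3 and single bonds at C10-C8 and C5-C2. C3 is a methylene end; C7 is a saturated carbon bearing H7 and one other group. In both, H7-C3 forms and H7-C7 breaks, which places H7 at the opposite end of the chain. C7-C9, C10-C8 and C5-C2 each rises to a double bond. C9-C10, C8-C5 and C2-C3 each drops to a single bond. The one group that changes is the substituent on C7, an atom that loses a bond. The 4-fluorophenyl member's group is a benzene ring of six carbons, with fluorine at the position opposite its point of attachment. The cyclobutyl member's group is a saturated ring of four carbons, attached through one of them. Each product is a triene again, with a methyl carbon at C3 holding the former H7 and the group of its member still on C7, now a carbon of the double bond to C9.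

Each structure is the one optimised in the gas phase, with the solvent model added by a single-point calculation; both members' barriers are counted from the reactant at its lowest located minimum; gaps of 1.0 kcal/mol or less are left uncalled; the numbers compared are electronic energies at B3LYP-D3(BJ)/def2-SVP. The 4-fluorophenyl member's barrier stands at 18.2 kcal/mol and the cyclobutyl member's at 20.7 kcal/mol in the gas phase: the 4-fluorophenyl member has the lower barrier, by 2.5 kcal/mol. In a conductor-like polarizable continuum model of acetonitrile the barrier is 18.9 kcal/mol for the 4-fluorophenyl member and 21.3 kcal/mol for the cyclobutyl member; the gap is 2.4 kcal/mol, and the lower barrier is the 4-fluorophenyl member's. Going from the gas phase to the conductor-like model of acetonitrile, the barrier of the 4-fluorophenyl member moves by +0.7 kcal/mol, that of the cyclobutyl member by +0.6 kcal/mol; the cyclobutyl member's barrier less the 4-fluorophenyl member's makes a gap of +2.5 kcal/mol before the change and of +2.4 kcal/mol after, a move of 0.1 kcal/mol. Across 164 counted pairs of 66 reactions in this class, a gap moves by 0.1 kcal/mol in the median where a barrier moves by 0.5 kcal/mol (sizes alone), and by 0.5 kcal/mol or less in eight pairs of ten; the order that is called in the gas phase, in 102 pairs, stands in the conductor-like model of acetonitrile in 95, is turned round in none and is too close to call in 7; this pair is among those counted. Where a further pair of the class comes in, take the gap in the gas phase as the estimate of the gap in the conductor-like model of acetonitrile, usually to within 0.5 kcal/mol; a single barrier is another matter: its median move, 0.5 kcal/mol, is at least twice the gap's, 0.1 kcal/mol; how true the continuum model is lies outside these numbers. For this pair the gap's move is 0.1 kcal/mol: within the 0.5 kcal/mol that covers eight cases of ten; the pair's order holds: the 4-fluorophenyl member has the lower barrier in the gas phase and in the conductor-like model of acetonitrile.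

How often such an estimate holds was counted on some computed cases of the class; for further cases it may hold less often.

On the same geometries the more reliable ωB97M-V/def2-TZVP gives gas-phase barriers of 25.2 kcal/mol for the 4-fluorophenyl member and 26.9 kcal/mol for the cyclobutyl member.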